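Question: follow the double hydrogen transfer `N=[C:2]=[CH2:1].C/C=[CH:4]/[NH2:8]>>[H]/N=[CH:2]\[CH3:1].CC=[C:4]=[NH:8]` along its computed path, and say where the transition state lies, how high it is, and whether the four bonds to hydrogen change in one stage or in several.

At the reactant end of the path every bond is still as drawn. One partner is `N=[C:2]=[CH2:1]`: a methylene carbon, C1, is doubly bonded to C2, and C2 carries a second double bond to a nitrogen. The other partner is `C/C=[CH:4]/[NH2:8]`: here C4 bears the hydrogen H4 and the amino nitrogen N8, and N8 bears the hydrogen H8. The products are `[H]/N=[CH:2]\[CH3:1]` and `CC=[C:4]=[NH:8]`. Reading the two sides against each other gives the list of changes. C2-H4 forms and C1-H8 forms. H4-C4 breaks and H8-N8 breaks. In the drawn structures, N8-C4 rises to a double bond and C1-C2 drops to a single bond. Both hydrogens travel the same way, from the amine partner to the cumulated partner, and the reacting atoms C1, C2, H4, C4, N8 and H8 close a ring of six atoms at the transition state.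

Three things are open. How do lengths and energy stand at a point on the reactant side of the path? Where is the top, and how high is it? Do the two transfers go in one stage?

Two conventions come before any number: unless something else is named, an energy here is an electronic energy at B3LYP-D3(BJ)/def2-SVP in the gas phase, and a barrier is counted from the complex of the two partners; and by bond order is meant the Wiberg bond order in the IAO basis.

The thing to look at on the reactant side is the pair of gaps that the hydrogens have to cross, set against the two bonds that still hold them. In the calculation, 24% into the stretch of the path in which the bonds change, the electronic energy at B3LYP-D3(BJ)/def2-SVP in the gas phase stands at 34.7 kcal/mol above the complex of the two partners; C2-H4 is 1.69 Å long (bond order 0.10), C1-H8 is 1.72 Å long (0.12), H4-C4 is 1.10 Å long (0.83), H8-N8 is 1.04 Å long (0.80).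

Next comes the location of the top. On this path the transition state lies at 46% of the stretch of the path in which the bonds change, and judged by how far the bond changes have come, the transition state is central. The height of that point is a 52.3 kcal/mol barrier in electronic energy above the complex of the two partners at B3LYP-D3(BJ)/def2-SVP in the gas phase. A single-point energy on the same geometry yields a 61.3 kcal/mol barrier in electronic energy above the complex of the two partners at ωB97M-V/def2-TZVP//B3LYP-D3(BJ)/def2-SVP in the gas phase.

How do the breaking and the forming bond of each hydrogen compare at the top? For H4, at the transition state, H4-C4 and C2-H4 are about equally far along. For H8, at the transition state, H8-N8 and C1-H8 are about equally far along.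

Is there one stage or are there several? The computed bond orders show that along the path the bonds change in one stage.

What remains is the product end, where the question is how each hydrogen stands toward its new carbon and toward the atom it has left. There, 99% into the stretch of the path in which the bonds change, the electronic energy at B3LYP-D3(BJ)/def2-SVP in the gas phase stands at 19.9 kcal/mol above the complex of the two partners; C2-H4 is 1.10 Å long (bond order 0.86), C1-H8 is 1.10 Å long (0.90), H4-C4 is 1.75 Å long (0.07), H8-N8 is 1.90 Å long (0.05).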